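What sits on the reacting atoms, read straight off the drawing: `CC[c:9]1o[cH:7][cH:3][cH:1]1.N#Cc1cccc([CH:4]=[O:5])c1>>CC[C@@:9]12O[C@@H:7]([CH:3]=[CH:1]1)[O:5][C@H:4]2c1cccc(C#N)c1`. C9 carries the ethyl group and is bonded to the ring oxygen. C7, on the other side of that oxygen, carries only hydrogen. C4 is the aldehyde carbon, double-bonded to O5 and attached to an aryl ring with a cyano group in the meta position. C9-C4 and C7-O5 are the two bonds that form. C1-C3 rises to a double bond, while C9-C1, C3-C7 and C4-O5 each drop to a single bond. C7 ends up bonded to two oxygens, and the old ring oxygen becomes a one-atom bridge in `CC[C@@]12C=C[C@@H](O[C@H]1c1cccc(C#N)c1)O2`.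

The step drawn here, read from left to right, is a hetero-Diels-Alder reaction of a diene with a heterodienophile.

The forecaster reasoned that the five-membered ring would have to give up its aromatic stabilization. It reasoned that the carbonyl would be a weak partner, since a strong double bond would be traded for a single bond. The forecaster concluded that the transition state should lie high. The forecaster expected the two new single bonds to be roughly cancelled by these losses, so the reaction should end near thermoneutral or slightly uphill.

How high is the saddle point, then? From here on, energies are given in electronic energy at ωB97M-V/def2-TZVP//B3LYP-D3(BJ)/def2-SVP in the gas phase and a barrier is counted from the separated molecules, unless something else is named. At the transition state the reacting atoms form a ring of six atoms, in an endo arrangement. The calculation arrives at a barrier that comes to 21.9 kcal/mol above the separated molecules, in electronic energy at ωB97M-V/def2-TZVP//B3LYP-D3(BJ)/def2-SVP in the gas phase. On the bare electronic climb: the blind forecast of 33.0 kcal/mol for the barrier in electronic energy above the separated molecules at ωB97M-V/def2-TZVP//B3LYP-D3(BJ)/def2-SVP in the gas phase came out 11.1 kcal/mol too high.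

Now the other kinds of energy, one at a time. Zero-point energy enters with a barrier that comes to 23.3 kcal/mol above the separated molecules, in electronic energy with zero-point energy at ωB97M-V/def2-TZVP//B3LYP-D3(BJ)/def2-SVP in the gas phase. Enthalpy brings a barrier that comes to 22.5 kcal/mol above the separated molecules, in enthalpy at ωB97M-V/def2-TZVP//B3LYP-D3(BJ)/def2-SVP in the gas phase.

The free energy of activation is the difference in free energy between the saddle point and the starting point, the quantity that sets a rate constant.

The harmonic treatment stands at a barrier that comes to 37.1 kcal/mol above the separated molecules, in free energy (harmonic, 1 atm) at ωB97M-V/def2-TZVP//B3LYP-D3(BJ)/def2-SVP in the gas phase. Treating the low modes after Grimme gives a barrier that comes to 37.8 kcal/mol above the separated molecules, in free energy (low modes after Grimme, 1 atm) at ωB97M-V/def2-TZVP//B3LYP-D3(BJ)/def2-SVP in the gas phase. The other standard state gives a barrier that comes to 35.2 kcal/mol above the separated molecules, in free energy (harmonic, 1 M) at ωB97M-V/def2-TZVP//B3LYP-D3(BJ)/def2-SVP in the gas phase, and with the low modes after Grimme a barrier that comes to 35.9 kcal/mol above the separated molecules, in free energy (low modes after Grimme, 1 M) at ωB97M-V/def2-TZVP//B3LYP-D3(BJ)/def2-SVP in the gas phase.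

From where is all this counted? The two molecules also form a complex at the reactant end of the path, a starting point of its own. Counting from that minimum gives a barrier that comes to 26.8 kcal/mol above the complex of the two partners, in electronic energy at ωB97M-V/def2-TZVP//B3LYP-D3(BJ)/def2-SVP in the gas phase. The same zero in free energy gives a barrier that comes to 31.7 kcal/mol above the complex of the two partners, in free energy (harmonic, 1 M) at ωB97M-V/def2-TZVP//B3LYP-D3(BJ)/def2-SVP in the gas phase.

Last, where the step leads. The path has a reaction energy that comes to 6.2 kcal/mol between the minima at the two ends of the path, in electronic energy at ωB97M-V/def2-TZVP//B3LYP-D3(BJ)/def2-SVP in the gas phase. The path also has a reaction energy that comes to 13.3 kcal/mol between the minima at the two ends of the path, in electronic energy at B3LYP-D3(BJ)/def2-SVP in the gas phase. The step has a reaction energy that comes to 1.2 kcal/mol between the separate, relaxed molecules of the two sides, in electronic energy at ωB97M-V/def2-TZVP//B3LYP-D3(BJ)/def2-SVP in the gas phase. The blind forecast of 4.0 kcal/mol for the reaction energy in electronic energy between the separate, relaxed molecules of the two sides at ωB97M-V/def2-TZVP//B3LYP-D3(BJ)/def2-SVP in the gas phase came out 2.8 kcal/mol too high.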